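`CCC(=O)/[CH:1]=[CH:4]/[CH2:5][Se@:3](C)=[O:8]`

The ring in which the bonds change holds five reacting atoms at the saddle point, C1, C4, C5, Se3 and O8, in the reaction `CCC(=O)/[CH:1]=[CH:4]/[CH2:5][Se@:3](C)=[O:8]>>CCC(=O)[C@@H:1]([CH:4]=[CH2:5])[O:8][Se:3]C`. As drawn, from left to right, this step is a [2,3]-sigmatropic rearrangement of an allylic sulfoxide or selenoxide (the Mislow-Evans type).

What is the starting molecule? It is an open chain, with no ring as drawn. At one end stands a ketone group with an ethyl group on its carbonyl carbon. That carbonyl carbon is joined to C1, and C1 is joined by a double bond, drawn trans, to C4. C1 and C4 each bear one hydrogen. C4 is joined to the methylene carbon C5, and C5 is bonded to selenium.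

What does selenium carry? Se3 bears C5, a methyl group and O8, and O8 is drawn with a double bond to it. Se3 is drawn as a stereocentre. The methyl group on Se3 and the ethyl ketone group keep all their bonds as drawn.

Which atoms are joined anew, and which part? O8 and C1 stand at the two ends of the chain O8, Se3, C5, C4, C1. C1-O8 forms. C5-Se3 breaks.

Which bonds keep their atoms and change in order? C1-C4 drops to a single bond. C4-C5 rises to a double bond. Se3-O8 drops to a single bond.

What is new in the product? C1 is now a stereocentre as drawn, with its hydrogen, the carbonyl carbon, O8 and a vinyl group whose terminal methylene is C5. O8 links C1 to Se3, and Se3 bears two single bonds, to O8 and to the methyl group.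

Counted from the reactant at its lowest located minimum; in this class one molecule passes through the saddle point; all at B3LYP-D3(BJ)/def2-SVP in the gas phase, the geometries and harmonic frequencies too. Zero-point energy is what a molecule's vibrations keep at absolute zero; a barrier takes in its change from starting point to saddle point. A correction of -0.6 kcal/mol leads from 9.3 kcal/mol in electronic energy to 8.7 kcal/mol with zero-point energy. Four in five of 114 counted reactions of the class show a correction from -1.0 kcal/mol to -0.5 kcal/mol, median -0.7 kcal/mol. A margin of 0.3 kcal/mol around the electronic barrier less 0.7 kcal/mol took in at least four in five of these reactions: keep it for a further reaction. For this reaction the median correction gives 8.6 kcal/mol, the computed barrier 8.7 kcal/mol: a gap of 0.1 kcal/mol, inside the margin. On the same geometries the more reliable ωB97M-V/def2-TZVP gives this step an electronic barrier of 18.5 kcal/mol.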